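`CC(C)[C:1](C)([CH3:3])[O:2][CH:7]=[O:6]>>CC(C)[C:1](C)=[CH2:3].[O:2]=[CH:7][OH:6]`

`C[C:1](c1ccc(F)cc1)([CH3:3])[O:2][CH:7]=[O:6]>>C[C:1](c1ccc(F)cc1)=[CH2:3].[O:2]=[CH:7][OH:6]`

The pair shown is made of two reactions of a single class: from left to right as drawn, an ester pyrolysis (syn elimination of an acid from a carboxylic or carbonic ester) each time.

Common to the isopropyl member and the 4-fluorophenyl member is the reacting part of the left-hand side: a formate ester in which O2 links C1 to the formyl carbon C7, C7 carries the doubly bound O6, and C1 also bears the methyl carbon C3 with its hydrogen H3. Each left-hand side is one molecule, and each right-hand side is two: an alkene and formic acid. The right-hand side has the H3-O6 bond, absent on the left, and the C1-O2 and H3-C3 bonds are gone. C3-C1 rises to a double bond: C1 and C3 are the alkene carbons. O2-C7 rises to a double bond and C7-O6 drops to a single bond: in formic acid, O2 is the doubly bound oxygen and O6 the oxygen bearing H3. The one group that is changed is the group on C1: an isopropyl group in the isopropyl member, a 4-fluorophenyl group in the 4-fluorophenyl member. On each side this group sits directly on C1, an atom whose bonds change: on the ester carbon at the left, on an alkene carbon at the right. The fluorine stands further off, at the ring position opposite the carbon bound to C1.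

A difference of 1.0 kcal/mol or less is too close to call; above that, the lower reaction energy is the more negative or less positive one; the same structures, those optimised in the gas phase, are used in both media; one definition serves both members: right-hand side less left-hand side, taken between the separate, relaxed molecules of the two sides; the level B3LYP-D3(BJ)/def2-SVP and electronic energy are common to the four reaction energies.

In the gas phase, 20.6 kcal/mol is computed as the reaction energy of the isopropyl member, 17.8 kcal/mol as that of the 4-fluorophenyl member; the difference comes to 2.8 kcal/mol, and the lower value belongs to the 4-fluorophenyl member.

The isopropyl member's reaction energy in a conductor-like polarizable continuum model of acetonitrile amounts to 17.5 kcal/mol, the 4-fluorophenyl member's to 15.1 kcal/mol; the 4-fluorophenyl member's reaction energy is the lower of the two, by 2.4 kcal/mol.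

The difference, the 4-fluorophenyl member's reaction energy less the isopropyl member's, is what a formal exchange would cost or give: the 4-fluorophenyl member's reaction forwards together with the isopropyl member's backwards.

The shifts from the gas phase to the conductor-like model of acetonitrile are -3.1 kcal/mol (the isopropyl member) and -2.7 kcal/mol (the 4-fluorophenyl member); the difference reads -2.8 kcal/mol in the gas phase and -2.4 kcal/mol in the conductor-like model of acetonitrile and so changes by 0.4 kcal/mol.

From 168 reactions of this class 156 pairs were formed and counted: by size, reaction energies shift by 2.9 kcal/mol in the median and differences change by 0.3 kcal/mol; eight in ten differences change by no more than 0.6 kcal/mol; 87 pairs can be ranked in the gas phase, and in the conductor-like model of acetonitrile the ranking is unchanged in 75, reversed in none and lost, as too close, in 12; this pair is part of that count.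

Given a further pair from this class, take the difference in the conductor-like model of acetonitrile to be its value in the gas phase: within 0.6 kcal/mol of that value eight times out of ten; in 75 of the 87 ranked pairs the lower member stays the same; the 0.3 kcal/mol of a difference compares with 2.9 kcal/mol for a reaction energy on its own: at least double; the 0.6 kcal/mol reflects how the differences scatter, not how accurate the continuum model is.

In this pair the difference changes by 0.4 kcal/mol, within the rule's 0.6 kcal/mol; the ranking is the same both times: the 4-fluorophenyl member lies lower in the gas phase and in the conductor-like model of acetonitrile.

How often such an estimate holds was counted on some computed cases of the class; for further cases it may hold less often.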